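I start with the drawing: `C[C:7](C)(/[CH:8]=[CH:3]/c1ccccc1F)[S:1][C:4]#[N:9]>>C[C:7](C)=[CH:8][C@H:3](c1ccccc1F)[N:9]=[C:4]=[S:1]`. C7 carries two methyl groups and S1. C3 carries one hydrogen and a phenyl ring with fluorine on the ring carbon next to the point of attachment. C8 stands between them, with one hydrogen, and is double-bonded to C3. S1 is joined to C4, and C4 is triply bonded to N9.

Now I compare the two sides. N9-C3 forms. S1-C7 breaks. C7-C8 rises to a double bond. C8-C3 drops to a single bond. C4-S1 rises to a double bond. C4-N9 drops from a triple to a double bond. At the transition state the reacting atoms form a ring of six atoms: S1, C4, N9, C3, C8 and C7.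

The step drawn here, read from left to right, is a [3,3]-sigmatropic rearrangement of an allylic cyanate or thiocyanate to an isocyanate or isothiocyanate.

Three things are open. How high is the barrier? From which point do I count it? How does the number move with the level and the medium?

I fix my convention here: unless something else is named, barriers are counted from the reactant at its lowest located minimum and given in electronic energy, in the gas phase, at ωB97M-V/def2-TZVP//B3LYP-D3(BJ)/def2-SVP. On that footing the climb comes out as a 22.8 kcal/mol barrier at ωB97M-V/def2-TZVP//B3LYP-D3(BJ)/def2-SVP in the gas phase, in electronic energy, above the reactant at its lowest located minimum.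

Next, the zero. A second starting point is the minimum at the reactant end of the path. From there I count a 22.8 kcal/mol barrier at ωB97M-V/def2-TZVP//B3LYP-D3(BJ)/def2-SVP in the gas phase, in electronic energy, above the minimum at the reactant end of the path.

Now the level. I keep the structures and change the method.

Level after level on the same structures (the saddle point and the minima on both sides, from B3LYP-D3(BJ)/def2-SVP), the barrier in electronic energy above the reactant at its lowest located minimum in the gas phase reads 13.9 kcal/mol at B3LYP-D3(BJ)/def2-SVP, 21.9 kcal/mol at M06-2X/6-311+G(d,p), 21.8 kcal/mol at M06-2X/6-31G(d), 17.5 kcal/mol at PBE0-D3(BJ)/def2-SVP and 22.8 kcal/mol at ωB97M-V/def2-TZVP.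

I take the geometry's own level as my reference and go through the shifts one at a time. In electronic energy in the gas phase, the change from B3LYP-D3(BJ)/def2-SVP to M06-2X/6-311+G(d,p)//B3LYP-D3(BJ)/def2-SVP raises the barrier, counted from the reactant at its lowest located minimum, by 8.0 kcal/mol. Then, in electronic energy in the gas phase, the change from B3LYP-D3(BJ)/def2-SVP to M06-2X/6-31G(d)//B3LYP-D3(BJ)/def2-SVP raises the barrier, counted from the reactant at its lowest located minimum, by 7.9 kcal/mol. One more remains: in electronic energy in the gas phase, the change from B3LYP-D3(BJ)/def2-SVP to PBE0-D3(BJ)/def2-SVP//B3LYP-D3(BJ)/def2-SVP raises the barrier, counted from the reactant at its lowest located minimum, by 3.6 kcal/mol.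

Last, I replace the gas phase with a continuum. At B3LYP-D3(BJ)/def2-SVP, in electronic energy, a conductor-like polarizable continuum model of acetonitrile in place of the gas phase lowers the barrier, counted from the reactant at its lowest located minimum, by 2.2 kcal/mol. Next, at B3LYP-D3(BJ)/def2-SVP, in electronic energy, the SMD (solvation model based on density) continuum model of acetonitrile in place of the gas phase lowers the barrier, counted from the reactant at its lowest located minimum, by 3.0 kcal/mol. For a different solvent, at B3LYP-D3(BJ)/def2-SVP, in electronic energy, the SMD (solvation model based on density) continuum model of toluene in place of the gas phase lowers the barrier, counted from the reactant at its lowest located minimum, by 1.6 kcal/mol.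

Where does the step lead?

I find a reaction energy of -7.8 kcal/mol at B3LYP-D3(BJ)/def2-SVP in the gas phase, in electronic energy, between the minima at the two ends of the path.

I also find a reaction energy of -1.9 kcal/mol at ωB97M-V/def2-TZVP//B3LYP-D3(BJ)/def2-SVP in the gas phase, in electronic energy, between the minima at the two ends of the path.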